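`C[N-:2][N+:8]#[C:5]C(F)(F)F.C/[CH:1]=[CH:4]/C=O>>C[N:2]1[N:8]=[C:5](C(F)(F)F)[C@@H:4](C=O)[C@@H:1]1C`

`C[N-:2][N+:8]#[C:5]C(F)(F)F.C/[CH:4]=[CH:1]/C>>C[N:2]1[N:8]=[C:5](C(F)(F)F)[C@@H:4](C)[C@@H:1]1C`

The two reactions shown share their class: either one, taken from left to right as drawn, is a 1,3-dipolar cycloaddition of a nitrile imine to an alkene.

The formyl member and the methyl member differ in one group: C4 carries a formyl group in the formyl member and a methyl group in the methyl member. The left-hand side of each reaction holds two molecules. One is the same nitrile imine in both members, with a methyl group on N2, N8 as its central atom and a trifluoromethyl group on C5; N2 carries a negative formal charge and N8 a positive one. The other is an alkene with the double bond C4-C1 and a methyl group on C1. The right-hand side holds one molecule, a ring of five atoms, N2, N8, C5, C4 and C1, with no formal charges. Two bonds form, C5-C4 and N2-C1, and these close the ring. C5-N8, triple on the left-hand side, is double on the right-hand side, and C4-C1 drops to a single bond. No pair of atoms loses its bond. The changed group sits directly on C4, an atom whose bonds change, on both sides of each reaction. On the left-hand side C4 is one end of the double bond; on the right-hand side it is a ring carbon joined to C5 and C1.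

Right-hand side less left-hand side, taken between the separate, relaxed molecules of the two sides: that is either member's reaction energy; lower means more negative or less positive, and a lower member is named only where the two differ by more than 1.0 kcal/mol; only the medium changes; the reaction energies stay electronic and at B3LYP-D3(BJ)/def2-SVP; the four numbers rest on the structures optimised in the gas phase. Taken in the gas phase, the reaction energy is -66.1 kcal/mol in the formyl member's case and -71.1 kcal/mol in the methyl member's; the difference comes to 5.0 kcal/mol, and the lower value belongs to the methyl member. In a conductor-like polarizable continuum model of acetonitrile, -64.0 kcal/mol is computed as the reaction energy of the formyl member, -71.0 kcal/mol as that of the methyl member: the methyl member is lower in reaction energy by 7.0 kcal/mol. Run the methyl member's reaction forwards and the formyl member's backwards, on paper: the energy of that exchange is the methyl member's reaction energy less the formyl member's. The step from the gas phase to the conductor-like model of acetonitrile changes the reaction energy of the formyl member by +2.1 kcal/mol and that of the methyl member by +0.1 kcal/mol; with its sign, the difference is -5.0 kcal/mol before and -7.0 kcal/mol after the change, 2.0 kcal/mol apart. In this class, where 149 pairs of 178 reactions are counted, 0.8 kcal/mol is the median size of a difference's change, 1.1 kcal/mol that of a reaction energy's shift; in eight pairs out of ten the change is 1.2 kcal/mol or less; of 101 pairs with a lower member in the gas phase, that member is still the lower in the conductor-like model of acetonitrile in 87, the other one in none, and the call is too close in 14; that count includes this pair. On a further pair from this class, the difference in the gas phase serves as the estimate in the conductor-like model of acetonitrile, to within 1.2 kcal/mol eight times out of ten; of the 101 ranked pairs the ranking survives in 87; single reaction energies are shifted more, but less than twice as much: 1.1 kcal/mol against 0.8 kcal/mol in the median; agreement between the two settings is counted; the accuracy of the continuum model is a separate matter. Carried over unchanged, this pair's difference would be off by 2.0 kcal/mol, outside the 1.2 kcal/mol allowed; the methyl member stays the lower member, in the gas phase and in the conductor-like model of acetonitrile.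

How often such an estimate holds was counted on some computed cases of the class; for further cases it may hold less often.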